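`[Pd+:2]([c:1]1c(C)[nH]c(C(O)=O)c1/C=C/C(=O)Nc1ccccc1)(<-[P:5](c1ccccc1)(c1ccccc1)c1ccccc1)<-[OH:4][B-:3]([c:6]1cccs1)(O)O`

On both sides of this step the pyrrole ring stays on Pd2 through C1, with its methyl group, its carboxylic acid and its alkene arm ending in a phenyl amide, and the link Pd2-O4-B3 stays whole. The step is drawn here: `[Pd+:2]([c:1]1c(C)[nH]c(C(O)=O)c1/C=C/C(=O)Nc1ccccc1)(<-[P:5](c1ccccc1)(c1ccccc1)c1ccccc1)<-[OH:4][B-:3]([c:6]1cccs1)(O)O>>[Pd:2](<-[P:5](c1ccccc1)(c1ccccc1)c1ccccc1)([c:6]1sccc1)(<-[OH:4][B:3](O)O)[c:1]1c(/C=C/C(Nc2ccccc2)=O)c(C(O)=O)[nH]c1C`. In kind, the step is a transmetalation from a bound boronate. Pd2 carries triphenylphosphine through P5. Both geometries and energies were computed with a neural network potential, OrbMol v2. On B3 sit O4, two hydroxyl groups and a thiophene ring attached through C6. At the start C6 is bound to B3 and already reaches the fourth site on Pd2. The thiophene ring is the group that moves. Pd2-C6 forms and C6-B3 breaks. After the transfer, B3 holds its three oxygens alone, and the thiophene ring sits on Pd2.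

The drawing leaves several questions open. How far has C6 travelled towards Pd2 in the transition structure, and how far has it left B3? What happens to the shape at B3? Which groups face each other around Pd2? What does the crossing cost, and where does the second minimum lie against the first?

The geometry comes first. Around Pd2, C6 faces P5 and O4 faces C1 in the transition state. In the form it leaves Pd2-C6 is 2.35 Å, at the saddle point 2.13 Å, in the form it reaches 2.04 Å. C6-B3 is 1.65 Å in the form it leaves and 2.04 Å in the transition structure. The total of the angles between the oxygens at B3 goes from 329° in the form it leaves to 343° at the saddle and to 360° in the form it reaches. The angle C6-Pd2-O4 runs from 68° through 80° in the transition structure to 89°. At the saddle point the angle P5-Pd2-C6 is 178°, in the form it reaches 174°. In the form it leaves Pd2-O4 is 2.14 Å, at the transition state 2.18 Å. At the saddle point Pd2-C1 stands at 1.98 Å; it is 1.97 Å in the form it leaves and 1.97 Å in the form it reaches. The potential imitates ωB97M-V in def2-TZVPD. The energies come last. The zero is the first minimum, in gas-phase electronic energy. The transfer of the thiophene ring has a barrier of 10.6 kcal/mol. The path began from a single initial conformer. The second minimum sits 1.4 kcal/mol above the first, and the same crossing carries 9.2 kcal/mol for the reverse step. This is one step of the cycle, from a complex treated as formed.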